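Two bonds have to be made in `CCC[C:2]#[N+:7][CH2-:5].C1CC[C:9](=[O:8])C1>>CCC[C:2]1=[N:7][CH2:5][O:8][C:9]12CCCC2`. C2-C9 forms between the carbon that carries the propyl chain in `[CH2-:5][N+:7]#[C:2]CCC` and the carbonyl carbon of `[O:8]=[C:9]1CCCC1`. C5-O8 forms between the methylene end, which bears the formal negative charge, and the carbonyl oxygen. C9-O8 drops to a single bond, and C2-N7 drops from a triple to a double bond. No bond is drawn as broken outright. C2 stays bonded to N7, which holds the formal positive charge in the reactant and none in the product.

The step drawn here, read from left to right, is a 1,3-dipolar cycloaddition of a nitrile ylide to a carbonyl group. The new ring of `CCC[C:2]1=[N:7][CH2:5][O:8][C:9]12CCCC2` holds C2, N7, C5, O8 and C9, five atoms in all, and C9 also belongs to the carbocycle of the ketone.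

How high is the barrier of this step at the level of the optimisation? The saddle point and the minima on both sides were optimised at B3LYP-D3(BJ)/def2-SVP, and each further level below is a single point on those structures. The level is B3LYP-D3(BJ)/def2-SVP in the gas phase, the energies are given in electronic energy and a barrier is counted from the separated molecules, unless something else is named. For this step, the calculation gives a 3.2 kcal/mol barrier at B3LYP-D3(BJ)/def2-SVP in the gas phase, in electronic energy, above the separated molecules.

What does the same saddle point give at the other levels? The first single point yields an 11.7 kcal/mol barrier at B3LYP/def2-SVP//B3LYP-D3(BJ)/def2-SVP in the gas phase, in electronic energy, above the separated molecules. The second single point gives a 5.5 kcal/mol barrier at B3LYP-D3(BJ)/def2-TZVP//B3LYP-D3(BJ)/def2-SVP in the gas phase, in electronic energy, above the separated molecules.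

What about the two ends of the step, the separate reactants on one side and `CCCC1=NCOC12CCCC2` on the other? The minima as optimised give a reaction energy of -52.4 kcal/mol at B3LYP-D3(BJ)/def2-SVP in the gas phase, in electronic energy, between the separate, relaxed molecules of the two sides. The first single point yields a reaction energy of -44.2 kcal/mol at B3LYP/def2-SVP//B3LYP-D3(BJ)/def2-SVP in the gas phase, in electronic energy, between the separate, relaxed molecules of the two sides. The second single point gives a reaction energy of -47.1 kcal/mol at B3LYP-D3(BJ)/def2-TZVP//B3LYP-D3(BJ)/def2-SVP in the gas phase, in electronic energy, between the separate, relaxed molecules of the two sides.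

How far does each of the other levels stand from the level of the optimisation, barrier against barrier? On the first single point, at B3LYP-D3(BJ)/def2-SVP, in electronic energy, the D3(BJ) dispersion term lowers the barrier, counted from the separated molecules, by 8.5 kcal/mol. On the second, in electronic energy in the gas phase, the change from B3LYP-D3(BJ)/def2-SVP to B3LYP-D3(BJ)/def2-TZVP//B3LYP-D3(BJ)/def2-SVP raises the barrier, counted from the separated molecules, by 2.3 kcal/mol. Outside that comparison, ωB97M-V/def2-TZVP, which benchmarks usually find more accurate, gives this step a reaction energy of -58.5 kcal/mol on the same geometries. ωB97M-V/def2-TZVP also gives this step a barrier of 5.2 kcal/mol, though there it is not clearly the better level.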